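A first glance falls on the step as drawn, `N#Cc1ccc(-c2ccc(-[c:3]3[n:1][s:6][c:2](=O)[o:7]3)o2)cc1>>N#Cc1ccc(-c2ccc([C:3]#[N+:1][S-:6])o2)cc1.O=[C:2]=[O:7]`. The forecaster thought of the five-membered ring splitting into two fragments, a nitrile sulfide on the furan and a molecule of carbon dioxide. The step drawn here, read from left to right, is a loss of carbon dioxide from a 1,3,4-oxathiazol-2-one to a nitrile sulfide.

The drawing settles some things. The ring runs through C3, N1, S6, C2 and O7 and closes back on C3. C2 carries the carbonyl oxygen, C3 carries the furan, and the furan in turn bears the benzene ring with its cyano group. Two ring bonds break as drawn, C3-O7 and S6-C2. What has to be known beyond that? How high the path climbs, how long those two bonds are at the saddle point, and what the transition state looks like.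

The forecaster reasoned that conjugation of the furan with C3 would stabilise the developing nitrile sulfide and lower the barrier somewhat. The cyano group should act only weakly through the two rings. Release of carbon dioxide should bring a large entropy gain and should trim the free-energy barrier. Two ring bonds would still have to break, so the forecaster expected those savings to leave a real climb. For the lengths, the forecaster reasoned that C3-O7 would weaken as C3-N1 gains triple-bond character. It expected S6-C2 to start as the longer bond and to stretch by a comparable fraction. The forecaster concluded that both bonds should be broken to a comparable extent. With carbon dioxide not yet linear, it pictured a central transition state.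

Now the calculation. Is there a single saddle point between the two sides? The path runs in one stage, and the saddle point has a single imaginary frequency of 448i cm-1. Before any height can be weighed, the terms need fixing: the level is PBE0-D3(BJ)/def2-SVP//B3LYP-D3(BJ)/def2-SVP in the gas phase and the energies are given in free energy (harmonic, 1 atm), unless something else is named; a barrier is counted from the reactant at its lowest located minimum. How high, then, is that saddle point? The climb comes out as a barrier of 38.3 kcal/mol in free energy (harmonic, 1 atm) above the reactant at its lowest located minimum at PBE0-D3(BJ)/def2-SVP//B3LYP-D3(BJ)/def2-SVP in the gas phase. The blind forecast of 32.0 kcal/mol for the barrier in free energy (harmonic, 1 atm) above the reactant at its lowest located minimum at PBE0-D3(BJ)/def2-SVP//B3LYP-D3(BJ)/def2-SVP in the gas phase came out 6.3 kcal/mol too low. And what of the far end of the step? That end comes with a reaction energy of 6.4 kcal/mol in free energy (harmonic, 1 atm) between the separate, relaxed molecules of the two sides at PBE0-D3(BJ)/def2-SVP//B3LYP-D3(BJ)/def2-SVP in the gas phase.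

The lengths come next. In the optimised structures one finds C3-O7 at 1.37 Å at the reactant end of the path and C3-O7 at 2.02 Å at the transition state. The forecast of 2.02 Å for C3-O7 came out exactly right, which counts as a hit. The sulfur side of the ring has S6-C2 at 1.80 Å at the reactant end of the path and S6-C2 at 2.23 Å at the transition state. The forecast of 2.12 Å for S6-C2 came out 0.11 Å too short, which counts as a hit. Still, S6-C2 stretches by a smaller fraction than C3-O7, where the forecaster had expected a comparable one. What share of the motion at the saddle point belongs to each? Of the stretching of the two breaking bonds in the imaginary mode, C3-O7 makes up 59%.

A second measure needs defining: by bond order is meant the Wiberg bond order in the IAO basis, by charge the IAO charge, at B3LYP-D3(BJ)/def2-SVP. The saddle point carries a bond order of 0.28 for C3-O7 at the transition state and a bond order of 0.50 for S6-C2. For the other pair of ring bonds, the calculation has a bond order of 2.19 for C3-N1 and a bond order of 1.55 for C2-O7. What happens to the charges on the atoms involved? For the sulfur they are 0.36 e on S6 at the reactant end of the path and 0.11 e on S6 at the transition state. For the ring oxygen they are -0.30 e on O7 at the reactant end of the path and -0.42 e on O7 at the transition state.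

How far has each breaking bond travelled? C3-O7 has covered 73% of the way to its product bond order, and S6-C2 has covered 52% of the way to its product bond order. The breaking is thus less even than the forecaster expected, with C3-O7 further along. The two breaking bonds have made 62% of their change in bond order on average. What does that make of the transition state as a whole? The blind forecast that the transition state would be central does not hold: the transition state is late.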